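Question: which bonds change in each of the two computed steps that lead on from `CCC(N)N=O`, what do the two saddle points look like, and how high does this chain of steps stand in energy?

Answer. The starting molecule, with labels `[NH2:7][CH:9]([N:8]=[O:3])[CH2:4][CH3:6]`, is a chain of three carbons. The methyl carbon C6 is bonded to the methylene carbon C4, and C4 is bonded to C9. C9 bears two nitrogen groups side by side. One is an amino group with the nitrogen N7, one of whose hydrogens is named H7. The other is a nitroso group in which N8 is bonded to C9 and double-bonded to O3. In step 1 C6-N8 forms and C4-C6 and C9-N8 break. Read off the drawings, the methyl group has carbon as its neighbour on the reactant side and the nitroso nitrogen as its neighbour on the product side, while C9 gives up its nitroso group. Two bonds break and one forms, so one molecule becomes two.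

The product side is `C=CN` plus `CN=O`, with labels `[NH2:7][CH:9]=[CH2:4]` and `[O:3]=[N:8][CH3:6]`. In the former, C9 keeps the amino nitrogen N7, and C9-C4 rises to a double bond; C4 is now a terminal methylene carbon. In the latter, N8 holds the methyl carbon C6 on one hand and its double bond to O3 on the other. The amino group and the nitrogen-oxygen double bond are drawn alike on both sides of this step.

The reacting atoms C4, C6, N8 and C9 form a ring of four atoms at the saddle point. What are the distances around that ring? The optimised structure has lengths of 2.07 Å for C6-N8 and 2.27 Å for C4-C6 and 1.78 Å for C9-N8 at the saddle point of step 1. On what the next numbers mean: charges are IAO charges and bond orders are Wiberg bond orders in the IAO basis, at B3LYP-D3(BJ)/def2-SVP on the data set's geometries. Which bond orders belong to these three distances? The calculation finds a bond order of 0.46 for C6-N8 at the saddle point of step 1, a bond order of 0.38 for C4-C6 and a bond order of 0.57 for C9-N8. The fourth edge of the ring has a bond order of 1.23 for C9-C4.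

The labels are carried from one step into the next, so that an atom has one label throughout. Where a molecule has several like atoms, which of them gets the label is our convention, no finding.

The second step has both molecules as its reactant side. By its label, N8 comes into this step with the methyl carbon C6 on it and with its double bond to O3. N7 comes in as the amino nitrogen on the carbon-carbon double bond, and it carries two hydrogens, one of them H7. In step 2 N8-N7 and O3-H7 form and N7-H7 breaks. Two bonds form and one breaks, so two molecules become one.

That one molecule is `C=CNN(C)O`, with labels `[OH:3][N:8]([NH:7][CH:9]=[CH2:4])[CH3:6]`. In it N8 has three single bonds: one to N7, one to the methyl carbon C6 and one to O3. O3 carries the former H7, which makes it the oxygen of a hydroxyl group. N8-O3 drops to a single bond. N7 keeps one hydrogen and the vinyl group, and it now stands between C9 and N8. The vinyl group and the methyl group are drawn alike on both sides of this step.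

At the saddle point the reacting atoms N7, N8, O3 and H7 form a ring of four atoms. What are the distances here? The computed geometry shows lengths of 1.58 Å for N8-N7 and 1.46 Å for O3-H7 and 1.15 Å for N7-H7 at the saddle point of step 2. Which bond orders belong to them? That geometry comes with a bond order of 0.84 for N8-N7, a bond order of 0.29 for O3-H7 and a bond order of 0.59 for N7-H7. The fourth edge of this ring, the nitrogen-oxygen bond of the nitroso group, has a bond order of 1.08 for N8-O3.

From the first structure to the last, by the labels: C6-N8, N8-N7 and O3-H7 are there at the end and were not at the start; C4-C6, C9-N8 and N7-H7 were there at the start and are not at the end.

Two questions are open at this point. Which of the two saddle points stands higher? And does the last structure lie above or below the starting molecule?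

The energies come next, opened by what they are and whose they are, and closed by the profile as a whole. A barrier counts from the side before its step, each molecule optimised on its own; all energies are electronic energies, without zero-point or thermal corrections, at B3LYP-D3/TZVP in the gas phase. The energies are the RGD1 data set's own, at B3LYP-D3/TZVP; the set tied each saddle point to its reaction by a trained classifier and reports no path followed from any of them at a DFT level; bond orders and charges are ours, at B3LYP-D3(BJ)/def2-SVP on its geometries. This chain is our joining of separate entries of the data set: one entry's product side is the next entry's reactant side, and its energies in the two entries agree within 0.05 kcal/mol. Whether a molecule would take this road is not something that the numbers say. In kcal/mol, with the starting molecule at zero: step 1 climbs by 69.1 to 69.1 and ends at 22.9; step 2 climbs by 42.6 to 65.5 and ends at 16.4.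

What remains is what that profile says about the close of this road and about its high points. This chain ends 16.4 kcal/mol above the starting molecule. Judged by electronic energy, step 1 is the slowest step of this chain: its barrier, 69.1 kcal/mol, is the largest, and it is also the largest rise to any later saddle point. On the top of the profile, the saddle point of step 1, 69.1 kcal/mol above the starting molecule, is the highest point of this chain. From the starting molecule to the saddle point of step 1 this chain rises by 69.1 kcal/mol: the largest rise from any of its points to a later saddle point. The saddle point of step 2 lies 65.5 kcal/mol above the starting molecule: the products of step 1 lie 22.9 kcal/mol above the starting molecule, and step 2's barrier of 42.6 kcal/mol comes on top of that.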